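Let us put `CC(C)(C)O[C:3]#[C:8][CH2:2][O:7][CH:9]=[CH2:6]` on the board and read what sits where. C3 is one end of a triple bond and carries the tert-butoxy group through oxygen. C8 is the other alkyne carbon, and it is bonded to the methylene carbon C2. C2 is bonded to O7, O7 to C9, and C9 is doubly bonded to the terminal methylene carbon C6. We are looking at a vinyl ether hung on a propargylic carbon.

The product is `CC(C)(C)O[C:3]([CH2:6][CH:9]=[O:7])=[C:8]=[CH2:2]`. Here C6-C3 forms and O7-C2 breaks. Around them, C9-O7 rises to a double bond, which gives the aldehyde, and C6-C9 drops to a single bond. C2-C8 rises to a double bond and C8-C3 drops to a double bond, which leaves an allene running from C3 through C8 to C2. The tert-butoxy group stays on C3 throughout. At the saddle point the reacting atoms C3, C8, C2, O7, C9 and C6 form a ring of six atoms.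

The structures give us no energy, so we write down our questions. How high is the barrier at the level that located the saddle point? What do the other two levels give as single points on those same optimised structures? By how much does each of them differ from the geometry's own level?

Our convention comes before any number: barriers are counted from the reactant at its lowest located minimum; unless something else is named they are given in electronic energy, in the gas phase, at B3LYP-D3(BJ)/def2-SVP.

For the barrier, on the geometries optimised at B3LYP-D3(BJ)/def2-SVP, the saddle point's and those of the minima on both sides, the barrier in electronic energy above the reactant at its lowest located minimum in the gas phase comes to 26.1 kcal/mol at B3LYP-D3(BJ)/def2-SVP, 30.0 kcal/mol at ωB97M-V/def2-TZVP and 30.8 kcal/mol at ωB97X-D/def2-TZVP.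

We keep the reaction energies apart from the barriers. At the geometry's own level we have a reaction energy of -24.4 kcal/mol in electronic energy between the separate, relaxed molecules of the two sides at B3LYP-D3(BJ)/def2-SVP in the gas phase. The next level on our board yields a reaction energy of -23.8 kcal/mol in electronic energy between the separate, relaxed molecules of the two sides at ωB97M-V/def2-TZVP//B3LYP-D3(BJ)/def2-SVP in the gas phase. For the third one we write a reaction energy of -24.2 kcal/mol in electronic energy between the separate, relaxed molecules of the two sides at ωB97X-D/def2-TZVP//B3LYP-D3(BJ)/def2-SVP in the gas phase.

Now the shifts in the barrier, in the same order of levels. Set against B3LYP-D3(BJ)/def2-SVP, ωB97M-V/def2-TZVP//B3LYP-D3(BJ)/def2-SVP raises the barrier, counted from the reactant at its lowest located minimum, by 3.8 kcal/mol, both in electronic energy in the gas phase. Set against B3LYP-D3(BJ)/def2-SVP, ωB97X-D/def2-TZVP//B3LYP-D3(BJ)/def2-SVP raises the barrier, counted from the reactant at its lowest located minimum, by 4.7 kcal/mol, both in electronic energy in the gas phase.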